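`C[C@@:8]12CC[C@@H:6]([N:2]=[N:5]1)[N:1]=[N:9]2>>C[C:8]1=[N:5][N:2]=[CH:6]CC1.[N:1]#[N:9]`

`CC(C)O[C@@H]1C[C@H:6]2[N:2]=[N:5][C@:8]1(C)[N:9]=[N:1]2>>CC(C)O[C@@H]1C[CH:6]=[N:2][N:5]=[C:8]1C.[N:1]#[N:9]`

As drawn, from left to right, either reaction is a retro-Diels-Alder loss of dinitrogen from the bridged adduct of an azine and an alkene or allene.

One swap separates the two structures: on one ring carbon, the isopropoxy member has an isopropoxy group where the hydrogen member has a hydrogen. The rest of the bridged skeleton is the same in both. C8 carries a methyl group, C6 a hydrogen; these bridgehead carbons are joined by a two-carbon bridge and two nitrogen bridges, one through N2 and N5, the other through N1 and N9, each with a nitrogen-nitrogen double bond. In both reactions C8-N9 breaks and N1-C6 breaks, so the bridge through N1 and N9 leaves whole. N9-N1 ends as the triple bond of dinitrogen. In the remaining nitrogen bridge, C8-N5 rises to a double bond, C6-N2 rises to a double bond and N2-N5 drops to a single bond. The isopropoxy group's oxygen is attached to the bridge carbon next to C8: a position beside a reacting atom, on an unlabelled carbon whose own bonds stay as drawn. The products are dinitrogen and a six-membered ring with two carbon-nitrogen double bonds, which keeps the methyl group and, in the isopropoxy member, the isopropoxy group.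

Each structure is the one optimised at B3LYP-D3(BJ)/def2-SVP, whatever the level of its energy; a barrier means, for both members, the height above the reactant at its lowest located minimum; all barriers here are electronic energies in the gas phase; gaps of 1.0 kcal/mol or less are left uncalled.

At B3LYP-D3(BJ)/def2-SVP, the hydrogen member has a barrier of 9.8 kcal/mol and the isopropoxy member one of 8.9 kcal/mol: the two lie 0.9 kcal/mol apart, too close to call.

The barriers at ωB97M-V/def2-TZVP are 12.9 kcal/mol for the hydrogen member and 11.8 kcal/mol for the isopropoxy member: the isopropoxy member has the lower barrier, by 1.1 kcal/mol.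

The hydrogen member's barrier moves by +3.1 kcal/mol from B3LYP-D3(BJ)/def2-SVP to ωB97M-V/def2-TZVP, the isopropoxy member's by +2.9 kcal/mol: the gap (the isopropoxy member's barrier less the hydrogen member's) goes from -0.9 kcal/mol to -1.1 kcal/mol and so moves by 0.2 kcal/mol.

Over 416 counted pairs, made of 385 reactions of this class, a barrier's move has a median size of 3.4 kcal/mol, a gap's move one of 0.2 kcal/mol, and eight of ten gaps move by no more than 0.4 kcal/mol; where the gap is called at B3LYP-D3(BJ)/def2-SVP, in 71 pairs, the order holds at ωB97M-V/def2-TZVP in 56, turns in none and is too close to call in 15; the class's count takes in this pair too.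

As for a further pair of this class, the estimate of the gap at ωB97M-V/def2-TZVP is the gap at B3LYP-D3(BJ)/def2-SVP, to within 0.4 kcal/mol in eight cases of ten; a single barrier is another matter: its median move, 3.4 kcal/mol, is at least twice the gap's, 0.2 kcal/mol; the 0.4 kcal/mol comes from the spread of the gaps' moves and says nothing of the error of either level.

Worked on this pair: a move of 0.2 kcal/mol, within the allowance of 0.4 kcal/mol; at B3LYP-D3(BJ)/def2-SVP the two are too close to call; at ωB97M-V/def2-TZVP the isopropoxy member has the lower barrier.

How often such an estimate holds was counted on some computed cases of the class; for further cases it may hold less often.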